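`CC(C)(C)O[C@@:6]1(C)[C:3](C)=[CH:1][C:8]1=O`

The four-membered ring of the reactant holds one carbonyl group and one carbon-carbon double bond. C8 is the carbonyl carbon, and its ring neighbours are C1, which bears a single hydrogen, and C6, which bears a tert-butoxy group and a methyl group. C3, the alkene partner of C1, carries a second methyl group and closes the ring to C6. The reaction as drawn is `CC(C)(C)O[C@@:6]1(C)[C:3](C)=[CH:1][C:8]1=O>>CC(C)(C)O/[C:6](C)=[C:3](/C)[CH:1]=[C:8]=O`. The step drawn here, read from left to right, is an electrocyclic ring opening of a cyclobutenone to a vinylketene. Comparing the two sides, C8-C6 breaks. C8-C1 rises to a double bond, C3-C6 rises to a double bond, and C1-C3 drops to a single bond. C8 ends as the central carbon of the ketene unit, and C6 ends as an alkene carbon bearing the tert-butoxy group. How long is the breaking bond at the transition state, and how far has it come? What has happened meanwhile to the bonds that change order? Does charge shift at the two ends of the breaking bond? The calculation has C8-C6 at 1.57 Å at the reactant end of the path and C8-C6 at 2.10 Å at the transition state. For the electronic picture, by bond order is meant the Wiberg bond order in the IAO basis, by charge the IAO charge, at B3LYP-D3(BJ)/def2-SVP. The saddle point shows a bond order of 0.39 for C8-C6 at the transition state, and C8-C6 has made 59% of its change in bond order. The ring's remaining bonds stand at a bond order of 1.36 for C8-C1, a bond order of 1.27 for C3-C6 and a bond order of 1.36 for C1-C3. The carbonyl end of the breaking bond carries 0.37 e on C8 at the reactant end of the path and then 0.40 e on C8 at the transition state. Its other end carries 0.17 e on C6 at the reactant end of the path and then 0.12 e on C6 at the transition state. This is a central transition state, and along the path the bonds change in one stage. How high is this point, and where does the step end? For the energies, what follows is free energy (harmonic, 1 M) at ωB97M-V/def2-TZVP on geometries from B3LYP-D3(BJ)/def2-SVP in the gas phase wherever nothing else is named, with each barrier counted from the reactant at its lowest located minimum. The climb to the transition state comes out as a barrier of 34.4 kcal/mol in free energy (harmonic, 1 M) above the reactant at its lowest located minimum at ωB97M-V/def2-TZVP//B3LYP-D3(BJ)/def2-SVP in the gas phase. The step closes with a -2.7 kcal/mol reaction energy in free energy (harmonic, 1 M) between the reactant and the product, each at its lowest located minimum at ωB97M-V/def2-TZVP//B3LYP-D3(BJ)/def2-SVP in the gas phase.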